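`CC(=O)O[C:8](=[CH2:1])[CH-:4][N+:7]#[C:9]C>>CC(=O)O[C:8]1=[CH:4][N:7]=[C:9](C)[CH2:1]1`

`C[C:9]#[N+:7][CH-:4][C:8](Oc1ccccc1)=[CH2:1]>>C[C:9]1=[N:7][CH:4]=[C:8](Oc2ccccc2)[CH2:1]1`

Read from left to right, both reactions drawn here are of one class: each is a 1,5-electrocyclisation of a C-vinyl nitrile ylide.

The acetoxy member and the phenoxy member share one reacting chain: C1, C8, C4, N7 and C9. C1 is the methylene end of a carbon-carbon double bond to C8, and C8 is joined to C4. C4 bears one hydrogen and a formal negative charge. N7 carries the formal positive charge, and C9 is triple-bonded to N7 and bears a methyl group. Each molecule is a nitrile ylide with a vinyl group on C4. In both members the two ends of the chain meet: C9-C1 forms, and this is the one new bond. As drawn, nothing breaks. C4-C8 rises to a double bond, C8-C1 drops to a single bond, and C9-N7 drops from triple to double. The one change between the members is the group on C8, an atom of the reacting chain that stands next to C1, the atom taking the new bond. The acetoxy member has an acetoxy group there, and the phenoxy member has a phenoxy group, each joined to C8 through its oxygen. Each product is a neutral five-membered ring holding one nitrogen. That ring carries the methyl group on C9 and the acetoxy or phenoxy group on C8.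

Which barrier is the lower is said only for gaps over 1.0 kcal/mol; both media are asked on one set of geometries, optimised in the gas phase; electronic energy and the level B3LYP-D3(BJ)/def2-SVP hold for every barrier here; both members' barriers are counted from the reactant at its lowest located minimum.

The acetoxy member's barrier stands at 14.0 kcal/mol and the phenoxy member's at 13.6 kcal/mol in the gas phase; at 0.4 kcal/mol apart the two are too close to call.

In a conductor-like polarizable continuum model of acetonitrile the calculation gives 14.7 kcal/mol for the acetoxy member and 13.3 kcal/mol for the phenoxy member; between the two lies a gap of 1.4 kcal/mol, the phenoxy member being the lower.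

From the gas phase to the conductor-like model of acetonitrile the acetoxy member's barrier moves by +0.7 kcal/mol and the phenoxy member's by -0.3 kcal/mol; with its sign, as the phenoxy member's barrier less the acetoxy member's, the gap reads -0.4 kcal/mol and then -1.4 kcal/mol: a move of 1.0 kcal/mol.

Among 112 counted pairs that 98 reactions of the class form, a gap moves by 0.3 kcal/mol in the median where a barrier moves by 0.3 kcal/mol (sizes alone), and by 0.5 kcal/mol or less in eight pairs of ten; where the gap is called in the gas phase, in 57 pairs, the order holds in the conductor-like model of acetonitrile in 48, turns in none and is too close to call in 9; this pair is among those counted.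

If a further pair of this class is in question, the estimate of the gap in the conductor-like model of acetonitrile is the gap in the gas phase, to within 0.5 kcal/mol in eight cases of ten; against a gap's 0.3 kcal/mol, a barrier's own median move is 0.3 kcal/mol: no more; the 0.5 kcal/mol comes from the spread of the gaps' moves and holds nothing of the error of the continuum model.

With 1.0 kcal/mol, the move of this pair's gap lies beyond the 0.5 kcal/mol that eight of ten keep; too close to call in the gas phase, the pair's order is called in the conductor-like model of acetonitrile: the phenoxy member has the lower barrier.

How often such an estimate holds was counted on some computed cases of the class; for further cases it may hold less often.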